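The bonds to make and break stand in the drawing `F[B-:5](F)([CH2:6][CH:4]=[CH2:9])[N+:3](Cc1ccoc1)=[CH2:1]>>F[B:5](F)[N:3](Cc1ccoc1)[CH2:1][CH2:9][CH:4]=[CH2:6]`: C9-C1 forms and C6-B5 breaks. The step drawn here, read from left to right, is a transfer of the allyl group from boron to the imine carbon within the adduct of an allylborane with an imine, over a ring of six, giving an aminoborane.

B5 carries two fluorine atoms and a formal negative charge. N3 carries a formal positive charge, and C1 is the imine carbon, double-bonded to N3. The allyl chain is bonded to B5 through C6 on the left of the arrow and to C1 through C9 on the right, so the double bond of the chain moves. C4-C6 rises to a double bond, C9-C4 drops to a single bond, and N3-C1 drops to a single bond. B5, C6, C4, C9, C1 and N3 are the atoms of the ring, six in all, and at the saddle point they form a chair.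

How high is the barrier at this saddle point? What is it counted from, and how does the number behave when the level of theory changes?

The height comes first. Unless something else is named, an energy here is an electronic energy at ωB97M-V/def2-TZVP on geometries from B3LYP-D3(BJ)/def2-SVP in the gas phase and a barrier is counted from the reactant at its lowest located minimum. The calculation finds a barrier of 8.9 kcal/mol at ωB97M-V/def2-TZVP//B3LYP-D3(BJ)/def2-SVP in the gas phase, in electronic energy, above the reactant at its lowest located minimum.

Now the start of the count. The reactant as drawn is one molecule, so the count starts on that molecule. The minimum at the reactant end of the path is a starting point of its own. Counted from there, the calculation has a barrier of 8.9 kcal/mol at ωB97M-V/def2-TZVP//B3LYP-D3(BJ)/def2-SVP in the gas phase, in electronic energy, above the minimum at the reactant end of the path.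

Next comes the level of theory. What becomes of the number when the geometries stay and the energy is taken at other levels? On the geometries optimised at B3LYP-D3(BJ)/def2-SVP, the saddle point's and those of the minima on both sides, the barrier in electronic energy above the reactant at its lowest located minimum in the gas phase comes to 5.4 kcal/mol at B3LYP-D3(BJ)/def2-SVP, 3.5 kcal/mol at PBE0-D3(BJ)/def2-SVP, 4.3 kcal/mol at PBE0-D3(BJ)/def2-TZVP, 8.2 kcal/mol at ωB97X-D/def2-TZVP and 8.9 kcal/mol at ωB97M-V/def2-TZVP.

Set against the level of the geometries themselves, two shifts can be read. In electronic energy in the gas phase, the change from B3LYP-D3(BJ)/def2-SVP to PBE0-D3(BJ)/def2-SVP//B3LYP-D3(BJ)/def2-SVP lowers the barrier, counted from the reactant at its lowest located minimum, by 1.9 kcal/mol. In electronic energy in the gas phase, the change from B3LYP-D3(BJ)/def2-SVP to ωB97X-D/def2-TZVP//B3LYP-D3(BJ)/def2-SVP raises the barrier, counted from the reactant at its lowest located minimum, by 2.8 kcal/mol.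

Where does the step lead? Past the saddle point lies the aminoborane, with B5 bonded to N3 and C1 bonded to C9. The step has a -24.8 kcal/mol reaction energy at B3LYP-D3(BJ)/def2-SVP in the gas phase, in electronic energy, between the minima at the two ends of the path. It also has a -25.5 kcal/mol reaction energy at ωB97M-V/def2-TZVP//B3LYP-D3(BJ)/def2-SVP in the gas phase, in electronic energy, between the minima at the two ends of the path.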